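`O=c1o[cH:2][cH:8][cH:1][cH:4]1.CO/[CH:5]=[CH:6]\C`

The pyrone ring holds the ring oxygen, the carbonyl carbon and four ring carbons. C2 is bonded to the ring oxygen and C4 to the carbonyl carbon, while C8 and C1 link the two. The alkene has two carbons: C5 bears a methoxy group and C6 bears a methyl group. The reaction as drawn is `O=c1o[cH:2][cH:8][cH:1][cH:4]1.CO/[CH:5]=[CH:6]\C>>CO[C@@H:5]1[C@H:2]2OC(=O)[C@H:4]([CH:1]=[CH:8]2)[C@@H:6]1C`. The step drawn here, read from left to right, is a Diels-Alder reaction of a 2-pyrone with an alkene. Two bonds form, C4-C6 and C2-C5. In the product the ring oxygen and the carbonyl carbon still link C2 and C4, and a second bridge runs through C5 and C6. C1 and C8 are joined there by a double bond, while C5-C6, C1-C4 and C2-C8 have become single bonds.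

What should happen, from these structures alone? The forecaster expected a path in one stage. It reasoned that nothing in the structures pointed to a charged or radical intermediate. The forecaster argued that the methoxy group on C5 would push electron density onto C6. It mistakenly thought the carbonyl group would make C4 the most electrophilic end of the ring, when in fact that group makes the far end of the diene, C2, the electrophilic one. The forecaster concluded that C4-C6 would change before C2-C5. It judged that the transition state would be central, since the reaction should release energy but not strongly. The forecaster reasoned that giving up the stabilization of the pyrone ring would raise the barrier and that the methoxy-bearing alkene would lower it.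

The atoms to follow on the climb are C4 and C6, and C2 and C5. The setting, unless another is named: electronic energy, B3LYP-D3(BJ)/def2-SVP, the gas phase, with a barrier measured from the complex of the two partners. The charges are IAO charges and the bond orders are of Wiberg's kind, in the IAO basis. For these two pairs, 27% of the way along the stretch of the path in which the bonds change, the electronic energy at B3LYP-D3(BJ)/def2-SVP in the gas phase lies 19.7 kcal/mol above the complex of the two partners; C4-C6 measures 2.41 Å (bond order 0.16), C2-C5 measures 2.42 Å (0.16).

Where does the transition state lie? 47% of the stretch of the path in which the bonds change lies before the transition state.

How high is the transition state? The calculation gives a 27.0 kcal/mol barrier at ωB97M-V/def2-TZVP//B3LYP-D3(BJ)/def2-SVP in the gas phase, in electronic energy, above the complex of the two partners. The geometry's own level gives a 24.3 kcal/mol barrier at B3LYP-D3(BJ)/def2-SVP in the gas phase, in electronic energy, above the complex of the two partners. The blind forecast of 19.0 kcal/mol for the barrier in electronic energy above the complex of the two partners at B3LYP-D3(BJ)/def2-SVP in the gas phase turned out 5.3 kcal/mol too low.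

Do C4-C6 and C2-C5 change together or one after the other? The blind forecast that C4-C6 would change before C2-C5 along the path does not hold: along the path C4-C6 and C2-C5 change together. C4-C6 has made half of its change by 54% of the stretch of the path in which the bonds change, and C2-C5 has made half of its change by 54% of that stretch.

How far have the forming bonds come at the transition state? The blind forecast that the transition state would be central holds: at the transition state the two forming bonds stand, on average, at 40% of their change in bond order; under 40% counts as early and over 60% as late, so it is central; the per cent of the stretch measures something else, the place on the way.

And does the path run in one piece or in parts? The blind forecast that the path would run in one stage holds: along the path the bonds change in one stage.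

Then, at C4-C6 and C2-C5, 49% of the way along the stretch of the path in which the bonds change, the electronic energy at B3LYP-D3(BJ)/def2-SVP in the gas phase lies 24.2 kcal/mol above the complex of the two partners; C4-C6 measures 2.19 Å (bond order 0.41), C2-C5 measures 2.19 Å (0.39). The path goes on beyond the point at 49% of that stretch: the energy there is still 39.2 kcal/mol above the minimum at the product end of the path. The whole step comes with a reaction energy of -15.0 kcal/mol at B3LYP-D3(BJ)/def2-SVP in the gas phase, in electronic energy, between the minima at the two ends of the path.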